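How high is the barrier when this ring gives up carbon dioxide, and what margin do I keep on a further reaction of its class?

Begin with the groups that sit on the reacting atoms, in the reaction as drawn: `C[c:7]1[n:2][n:6](-c2cc(F)cc(F)c2)[c:4](=O)[o:8]1>>C[C:7]#[N+:2][N-:6]c1cc(F)cc(F)c1.O=[C:4]=[O:8]`. The step drawn here, read from left to right, is a loss of carbon dioxide from a 1,3,4-oxadiazol-2(3H)-one to a nitrile imine.

The reactant is a five-membered ring whose atoms run in the order C7, N2, N6, C4, O8, with O8 bonded back to C7. Three of these atoms carry something outside the ring. C7 bears a methyl group. N6 bears a phenyl ring with two fluorine atoms, each meta to the carbon bonded to N6. C4 bears a carbonyl oxygen outside the ring, drawn with a double bond. N2 and O8 carry no substituent, and they are the two ring neighbours of C7. N6 has N2 and the carbonyl carbon C4 as its ring neighbours, and C4 stands between N6 and O8.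

One molecule goes in and two come out. Two bonds of the ring break, C7-O8 and N6-C4, and no bond forms between atoms that were apart. These two breaks divide the ring into two fragments: C4 with O8 on one side, and C7, N2 and N6 on the other. In the small fragment C4-O8 rises to a double bond, and C4, bonded to two oxygens and to nothing else, is the carbon of `O=C=O`. The large fragment is the open chain `C[C:7]#[N+:2][N-:6]c1cc(F)cc(F)c1`: C7 keeps its methyl group and is drawn with a triple bond to N2, N2 carries a formal positive charge, and N6, still bearing the fluorinated phenyl ring, carries a formal negative charge.

In this class one molecule passes through the saddle point; level, geometries and harmonic frequencies: B3LYP-D3(BJ)/def2-SVP, gas phase; both barriers count from the reactant at its lowest located minimum. The energy that vibrations keep at absolute zero, the zero-point energy, differs between starting point and saddle point: that difference is added. In electronic energy 53.6 kcal/mol, with zero-point energy 49.9 kcal/mol: this reaction's correction comes to -3.7 kcal/mol. 83 reactions of the class are counted: their median correction is -3.3 kcal/mol, and four of five run from -3.6 kcal/mol to -3.0 kcal/mol. A margin of 0.3 kcal/mol around the electronic barrier less 3.3 kcal/mol took in at least four in five of these reactions: keep it for a further reaction. For this reaction the median correction gives 50.3 kcal/mol, the computed barrier 49.9 kcal/mol: a gap of 0.4 kcal/mol, outside the margin.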